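`O=[C:4](O)[C:6](O)(O)[CH2:9][OH:3]`

Four bonds carry this fragmentation: C4-O3 forms, C6-C4 breaks, C9-O3 breaks, and C6-C9 rises to a double bond. The reactant `O=[C:4](O)[C:6](O)(O)[CH2:9][OH:3]` holds a carboxyl carbon C4 joined to C6, which bears two hydroxyl groups, and C6 is joined in turn to the methylene carbon C9 with its hydroxyl oxygen O3. The chain C4, C6, C9, O3 is thus unbroken as drawn, and its two ends are the atoms that have to meet. When they do, O3 passes from C9 to C4, and the molecule parts into `O[C:6](O)=[CH2:9]` and `O=[C:4](O)[OH:3]`. At the saddle point the reacting atoms form a ring of four atoms, made up of exactly these four centres.

The saddle point and the minima on either side of it were optimised at B3LYP-D3(BJ)/def2-SVP in the gas phase; all other levels discussed below are single points on those structures. For what follows, energies are given in electronic energy at B3LYP-D3(BJ)/def2-SVP in the gas phase, unless something else is named, and a barrier is counted from the minimum at the reactant end of the path. What does it cost to close a ring of this size while two bonds are given up? How far does the answer depend on the level that is asked? And on which side of the step does the energy balance lie at each level?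

For the geometry's own level the result is a barrier of 68.7 kcal/mol in electronic energy above the minimum at the reactant end of the path at B3LYP-D3(BJ)/def2-SVP in the gas phase. The balance of the step there is a reaction energy of -10.3 kcal/mol in electronic energy between the minima at the two ends of the path at B3LYP-D3(BJ)/def2-SVP in the gas phase.

The second level to be taken up stands closest to it by name. It yields a barrier of 69.0 kcal/mol in electronic energy above the minimum at the reactant end of the path at B3LYP/def2-SVP//B3LYP-D3(BJ)/def2-SVP in the gas phase. As to what separates the two, at B3LYP-D3(BJ)/def2-SVP, in electronic energy, the D3(BJ) dispersion term moves the barrier, counted from the minimum at the reactant end of the path, by 0.3 kcal/mol, which counts as about the same. The accompanying balance is a reaction energy of -11.9 kcal/mol in electronic energy between the minima at the two ends of the path at B3LYP/def2-SVP//B3LYP-D3(BJ)/def2-SVP in the gas phase.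

Next comes the first of the two levels with the other basis set. Here the calculation finds a barrier of 74.6 kcal/mol in electronic energy above the minimum at the reactant end of the path at M06-2X/def2-TZVP//B3LYP-D3(BJ)/def2-SVP in the gas phase. Set against the starting level, in electronic energy in the gas phase, the change from B3LYP-D3(BJ)/def2-SVP to M06-2X/def2-TZVP//B3LYP-D3(BJ)/def2-SVP raises the barrier, counted from the minimum at the reactant end of the path, by 6.0 kcal/mol. For products against reactant this level returns a reaction energy of -4.9 kcal/mol in electronic energy between the minima at the two ends of the path at M06-2X/def2-TZVP//B3LYP-D3(BJ)/def2-SVP in the gas phase.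

The remaining level is treated in the same way. Its result for the climb is a barrier of 72.2 kcal/mol in electronic energy above the minimum at the reactant end of the path at ωB97M-V/def2-TZVP//B3LYP-D3(BJ)/def2-SVP in the gas phase. Its energy balance is a reaction energy of -4.7 kcal/mol in electronic energy between the minima at the two ends of the path at ωB97M-V/def2-TZVP//B3LYP-D3(BJ)/def2-SVP in the gas phase. Against the geometry's own level, in electronic energy in the gas phase, the change from B3LYP-D3(BJ)/def2-SVP to ωB97M-V/def2-TZVP//B3LYP-D3(BJ)/def2-SVP raises the barrier, counted from the minimum at the reactant end of the path, by 3.5 kcal/mol.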